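The question: for `CC(C)C=[C:4]=[O:3].CO[C:8](C)=[C:5]=O>>CO[C@@:8]1(C)/[C:4](=C/C(C)C)[O:3][C:5]1=O`, how high is the barrier, and how far does that number differ from level to level?

Two bonds have to form, C8-C4 and C5-O3. In the same step C8-C5 drops to a single bond and C4-O3 drops to a single bond. C8 carries the methoxy group and the methyl group of `CO[C:8](C)=[C:5]=O`, and C5 is the central carbon of that ketene, which stays bonded to its own oxygen. C4 and O3 are the carbon and oxygen of the ketene end of `CC(C)C=[C:4]=[O:3]`, and C4 stays bonded by a double bond to the carbon that bears the isopropyl group. In the drawn product `CO[C@:8]1(C)[C:5](=O)[O:3]/[C:4]1=C\C(C)C`, C8, C4, O3 and C5 make up a ring of four atoms, with an exocyclic double bond at C4 and a carbonyl oxygen on C5.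

The step drawn here, read from left to right, is a [2+2] cycloaddition of two ketenes to a 4-alkylidene beta-lactone (the diketene type).

The saddle point of this step and the minima on both sides were optimised at B3LYP-D3(BJ)/def2-SVP, and each further level here is a single point on those geometries. How much energy does the saddle point cost from the separated ketenes? How much is released on the way to the ring? And what does each further level assign to these two quantities?

Energies are given in electronic energy at B3LYP-D3(BJ)/def2-SVP in the gas phase, unless something else is named, and a barrier is counted from the separated molecules. At the saddle point the calculation finds a 10.9 kcal/mol barrier in electronic energy above the separated molecules at B3LYP-D3(BJ)/def2-SVP in the gas phase. The step as a whole carries a reaction energy in electronic energy between the separate, relaxed molecules of the two sides at B3LYP-D3(BJ)/def2-SVP in the gas phase that comes to -40.7 kcal/mol.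

Now the other levels, one after another. What does M06-2X/6-31G(d) assign to this saddle point? On those same geometries the saddle point carries an 11.2 kcal/mol barrier in electronic energy above the separated molecules at M06-2X/6-31G(d)//B3LYP-D3(BJ)/def2-SVP in the gas phase. The step as a whole carries a reaction energy in electronic energy between the separate, relaxed molecules of the two sides at M06-2X/6-31G(d)//B3LYP-D3(BJ)/def2-SVP in the gas phase that comes to -46.0 kcal/mol. Set against B3LYP-D3(BJ)/def2-SVP, M06-2X/6-31G(d)//B3LYP-D3(BJ)/def2-SVP moves the barrier, counted from the separated molecules, by 0.3 kcal/mol, which counts as about the same, both in electronic energy in the gas phase.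

The next level to ask is PBE0-D3(BJ)/def2-TZVP. Its saddle point carries an 11.1 kcal/mol barrier in electronic energy above the separated molecules at PBE0-D3(BJ)/def2-TZVP//B3LYP-D3(BJ)/def2-SVP in the gas phase. For the step as a whole there is a reaction energy in electronic energy between the separate, relaxed molecules of the two sides at PBE0-D3(BJ)/def2-TZVP//B3LYP-D3(BJ)/def2-SVP in the gas phase that comes to -43.4 kcal/mol. Set against B3LYP-D3(BJ)/def2-SVP, PBE0-D3(BJ)/def2-TZVP//B3LYP-D3(BJ)/def2-SVP moves the barrier, counted from the separated molecules, by 0.2 kcal/mol, which counts as about the same, both in electronic energy in the gas phase.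

What remains is ωB97X-D/6-311+G(d,p). Here the saddle point carries a 14.2 kcal/mol barrier in electronic energy above the separated molecules at ωB97X-D/6-311+G(d,p)//B3LYP-D3(BJ)/def2-SVP in the gas phase. For the step as a whole there is a reaction energy in electronic energy between the separate, relaxed molecules of the two sides at ωB97X-D/6-311+G(d,p)//B3LYP-D3(BJ)/def2-SVP in the gas phase that comes to -41.2 kcal/mol. Set against B3LYP-D3(BJ)/def2-SVP, ωB97X-D/6-311+G(d,p)//B3LYP-D3(BJ)/def2-SVP raises the barrier, counted from the separated molecules, by 3.3 kcal/mol, both in electronic energy in the gas phase.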